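`C[C:3](N)([CH3:4])[C:2](C)(C)[N:6](O)O`

Take the bonds to be made and broken at C2, C3, C4 and N6, as the labels mark them: `C[C:3](N)([CH3:4])[C:2](C)(C)[N:6](O)O>>C[C:3](N)=[C:2](C)C.O[N:6](O)[CH3:4]`. The bonds that change in this step: a carbon-nitrogen bond forms, a carbon-carbon bond breaks, a carbon-nitrogen bond breaks and a carbon-carbon single bond becomes a double bond; the members of its class, steps that start from one molecule, drawn from two public data sets and recomputed here, share this pattern. In the steps of one class the same bonds change and the same ones share an atom; the members have at most 10 non-hydrogen atoms.

One bond forms and two break here. C4-N6 is the new bond. C3-C4 breaks, and C2-N6 breaks in the same step. C2-C3 rises to a double bond. The starting material, `C[C:3]([CH3:4])(N)[C:2](C)(C)[N:6](O)O`, is a single open-chain molecule built on the neighbouring carbons C2 and C3. C3 carries an amino group, the methyl group C4, a second methyl group and C2. C2 carries two methyl groups, C3 and N6. N6 carries two hydroxyl groups and C2. Neither C2 nor C3 bears a hydrogen. The methyl carbon C4 and the nitrogen N6 stand on neighbouring carbons, three bonds apart along the path through C3 and C2. At the saddle point the reacting atoms C2, C3, C4 and N6 form a ring of four atoms. The step splits one molecule into two. One product, `C[C:2](C)=[C:3](C)N`, is an enamine with its new double bond at C2-C3: C3 now bears the amino group and one methyl group, and C2 bears two methyl groups. The other product, `[CH3:4][N:6](O)O`, has C4 as a methyl group on N6, which now bears that methyl group and two hydroxyl groups.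

On geometries from B3LYP-D3(BJ)/def2-SVP throughout: electronic energies in the gas phase, with barriers from the minimum at the reactant end of the path. This step's barrier reads 90.0 kcal/mol at B3LYP-D3(BJ)/def2-SVP and 98.8 kcal/mol at ωB97M-V/def2-TZVP, a move by +8.8 kcal/mol. That move has a median of +3.8 kcal/mol in its class (419 steps computed alike) and runs from +0.7 kcal/mol to +7.7 kcal/mol in eight of ten: this step lies over the upper end of that span. Here the allowance outweighs the class's median move, +3.8 kcal/mol; what carries over to a next step computed alike is the barrier at B3LYP-D3(BJ)/def2-SVP plus the class's median, with an allowance of 3.9 kcal/mol, as an estimate of the barrier at ωB97M-V/def2-TZVP: it held in eight of ten or more of these steps. If nothing is added, this step's barrier at B3LYP-D3(BJ)/def2-SVP is 8.8 kcal/mol off the one at ωB97M-V/def2-TZVP; the class's median added gives a sum of 93.8 kcal/mol, 5.0 kcal/mol away: outside the allowance. The 419 steps counted include this step.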